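Groups at the reacting atoms first, in `CC[C:5]#[N+:2][CH2-:1].CO[C:9](C)=[CH2:3]>>CC[C:5]1=[N:2][CH2:1][CH2:3][C@:9]1(C)OC`: C5 carries an ethyl group, and C1 is a methylene end bearing two hydrogens. The step drawn here, read from left to right, is a 1,3-dipolar cycloaddition of a nitrile ylide to an alkene. The ylide `[CH2-:1][N+:2]#[C:5]CC` is drawn with a formal plus charge on N2, a formal minus charge on C1, and a carbon-nitrogen triple bond running from N2 to the ethyl-bearing carbon. The alkene `[CH2:3]=[C:9](C)OC` has a terminal methylene at C3, and its other alkene carbon, C9, carries a methyl group and a methoxy group. Two bonds form: C5-C9 joins the ethyl-bearing carbon to the methoxy-bearing carbon, and C1-C3 joins the two methylene ends. C9-C3 drops to a single bond. The product `CC[C:5]1=[N:2][CH2:1][CH2:3][C@:9]1(C)OC` has a new five-membered ring of C5, N2, C1, C3 and C9, with a carbon-nitrogen double bond at C5 and no formal charges. C9 is now a stereocentre bearing the methyl group, the methoxy group, C3 and C5. Barriers from the separated molecules, in electronic energy, in the gas phase, on geometries optimised at B3LYP-D3(BJ)/def2-SVP. Between B3LYP-D3(BJ)/def2-SVP and B3LYP-D3(BJ)/def2-TZVP this step's barrier moves by +2.1 kcal/mol: from 8.7 kcal/mol to 10.8 kcal/mol. Its class, 250 steps computed alike, has a median of +1.9 kcal/mol for that change, with eight of ten from +1.4 kcal/mol to +2.6 kcal/mol: this step lies inside that span. The barrier at B3LYP-D3(BJ)/def2-TZVP of a next step computed alike is estimated by its barrier at B3LYP-D3(BJ)/def2-SVP with the class's median added, give or take 0.7 kcal/mol: of the steps counted, eight of ten or more bear that out. With nothing added this step's barriers at B3LYP-D3(BJ)/def2-SVP and at B3LYP-D3(BJ)/def2-TZVP lie 2.1 kcal/mol apart; with the median added the sum reads 10.6 kcal/mol and misses by 0.2 kcal/mol: within the allowance. This step does not belong to the 250 steps counted.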